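`F[C:4]F.C[Si](C)(C)[C:3]1=[CH:2]CCC1`

You have three labelled atoms to watch, C4, C3 and C2, and the bonds to be made and broken all run between them: `F[C:4]F.C[Si](C)(C)[C:3]1=[CH:2]CCC1>>C[Si](C)(C)[C@:3]12CCC[C@H:2]1[C:4]2(F)F`. As drawn, from left to right, this step is an addition of a singlet carbene to an alkene (cyclopropanation).

Which bonds are new on the right? Two bonds form, C4-C3 and C4-C2. What do you have on the left? One partner is difluorocarbene: C4 carries two fluorine atoms and has no other neighbour. The other partner is a cyclopentene, a five-membered carbon ring with one double bond, and that double bond joins C3 and C2. C3 carries a trimethylsilyl group, bonded through silicon, and C2 carries one hydrogen. What do you have on the right? One molecule, in which C4 bridges C3 and C2. C3, C2 and C4 make a three-membered ring, and that ring shares the C3-C2 edge with the five-membered ring. And what is gone? No bond is lost outright, but C3-C2 drops to a single bond. Count the neighbours now: C3 has silicon, C2, C4 and a ring methylene carbon, while C2 has C3, C4, a ring methylene carbon and its hydrogen. The product is drawn with a defined configuration at C3 and at C2.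

The comparison is of electronic energies in the gas phase; the two levels differ in how the energy is computed, not in the structures: the geometries are those of B3LYP-D3(BJ)/def2-SVP; reaction energies are differences between the separate, relaxed molecules of the two sides. From M06-2X/def2-TZVP to ωB97M-V/def2-TZVP this step's reaction energy goes from -55.6 kcal/mol to -52.1 kcal/mol; the shift is +3.5 kcal/mol. Within the class, over 153 counted steps, the shift has its median at +2.9 kcal/mol; +2.3 kcal/mol to +3.4 kcal/mol holds eight of ten; among those counted, this step lies over that span. Given a further step of the class, add 2.9 kcal/mol to its reaction energy at M06-2X/def2-TZVP to estimate the one at ωB97M-V/def2-TZVP, give or take 0.6 kcal/mol (how far that span reaches from its median); that margin is on the change of level alone. For this step the rule yields -55.6 kcal/mol plus 2.9 kcal/mol, that is -52.7 kcal/mol, against -52.1 kcal/mol at ωB97M-V/def2-TZVP, a gap of 0.6 kcal/mol, inside the margin; without the median shift the two values lie 3.5 kcal/mol apart; a step beyond the span's end nearer the median can still lie inside the margin, which is the span's longer side.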